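`FC(F)(F)[C:5]#[N+:9][CH-:3]/[CH:8]=[CH:7]\[CH3:6]`

H6-C5 has to be made and H6-C6 broken in `FC(F)(F)[C:5]#[N+:9][CH-:3]/[CH:8]=[CH:7]\[CH3:6]>>FC(F)(F)/[CH:5]=[N:9]/[CH:3]=[CH:8]\[CH:7]=[CH2:6]`. The step drawn here, read from left to right, is a [1,6] shift of hydrogen from a methyl group, cis to the dipole on the far carbon of the vinyl group, to the nitrile carbon of a C-vinyl nitrile ylide, giving a 2-azatriene.

What stands at the reacting atoms in the reactant? C6 is a methyl carbon: it carries H6 and two further hydrogens. C5 is the nitrile carbon, which bears the trifluoromethyl group, holds no hydrogen and is triply bonded to N9. N9 carries the formal positive charge, and C3, with one hydrogen, carries the formal negative charge. C3 is joined to C8, and C8 is double-bonded to C7, the carbon that holds the methyl group.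

What does the shift of H6 make of these atoms? H6 passes from C6 to C5, which then carries the former H6 and the trifluoromethyl group and is double-bonded to N9. The product has no formal charges.

What happens along the carbon chain? C6-C7 rises to a double bond, which makes C6 a methylene end. C7-C8 drops to a single bond. C8-C3 rises to a double bond.

The structures are the gas-phase ones throughout, and a solvent model is laid on them in single-point calculations; barriers are heights above the reactant at its lowest located minimum; all barriers rest on electronic energies from B3LYP-D3(BJ)/def2-SVP. This step's barrier stands at 13.2 kcal/mol in the gas phase and at 15.1 kcal/mol in a conductor-like polarizable continuum model of acetonitrile; that makes a shift of +1.9 kcal/mol. Across the 166 steps counted in this class, the shifts centre on a median of +1.2 kcal/mol, with eight of ten inside +0.8 kcal/mol to +1.5 kcal/mol; this step is one of the counted; it lies above that span. Turning to a further step of this class, the barrier in the conductor-like model of acetonitrile is estimated as the one in the gas phase plus 1.2 kcal/mol, in most cases within 0.4 kcal/mol, the farthest that the span runs from its median; that margin is on the change of medium alone. On the present step 13.2 kcal/mol plus 1.2 kcal/mol comes out at 14.4 kcal/mol, while the conductor-like model of acetonitrile gives 15.1 kcal/mol; the two lie 0.7 kcal/mol apart, outside the margin; the barrier in the gas phase, left as it is, lies 1.9 kcal/mol from the value computed in the conductor-like model of acetonitrile.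

How often such an estimate holds was counted on some computed cases of the class; for further cases it may hold less often.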